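Question: what does exchanging the 4-fluorophenyl group of the azide `[N-]=[N+]=Nc1ccc(F)cc1` for a trimethylsilyl group do to the barrier and the transition state of its addition to the alkene `C/C=C\CC#N`?

As drawn, the 4-fluorophenyl member is `Fc1ccc([N:5]=[N+:4]=[N-:9])cc1.C/[CH:2]=[CH:7]\CC#N>>C[C@H:2]1[N:9]=[N:4][N:5](c2ccc(F)cc2)[C@H:7]1CC#N`, and the trimethylsilyl member is `C[Si](C)(C)[N:5]=[N+:4]=[N-:9].C/[CH:2]=[CH:7]\CC#N>>C[Si](C)(C)[N:5]1[N:4]=[N:9][C@@H:2](C)[C@H:7]1CC#N`. In both, the varied group sits on N5, an atom that gains a bond. N4 stands in the middle of the azide chain and N9 at its end. On the alkene, C7 bears the cyanomethyl arm and C2 bears the methyl group. N5-C7 forms and N9-C2 forms in the same step, and C7-C2 and N4-N5 each drop to a single bond. The reacting atoms form a ring of five atoms at the transition state.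

The forecaster reasoned that the 4-fluorophenyl group would conjugate with the azide and that bending would give up that delocalization. It argued that the trimethylsilyl group would push electron density onto the azide and raise its occupied frontier orbital. That push should also make N9 a better nucleophile toward C2. The forecaster expected the trimethylsilyl member to reach the transition state with less distortion and a stronger interaction with the alkene. It concluded that this member would have the lower barrier, and it put a figure on the gap.

Unless something else is named, barriers are counted from the separated molecules and given in electronic energy, in the gas phase, at ωB97M-V/def2-TZVP//B3LYP-D3(BJ)/def2-SVP. On the direction of the change, the blind forecast that the trimethylsilyl member would have the lower barrier does not hold: the barrier in electronic energy above the separated molecules at ωB97M-V/def2-TZVP//B3LYP-D3(BJ)/def2-SVP in the gas phase for the 4-fluorophenyl member, 19.0 kcal/mol, is lower than that for the trimethylsilyl member, 21.6 kcal/mol. Set side by side, the barrier in electronic energy above the separated molecules at ωB97M-V/def2-TZVP//B3LYP-D3(BJ)/def2-SVP in the gas phase of the 4-fluorophenyl member lies 2.6 kcal/mol below that of the trimethylsilyl member. The blind forecast of 2.0 kcal/mol for the gap by which the trimethylsilyl member would lie below the other, both barriers taken in electronic energy above the separated molecules at ωB97M-V/def2-TZVP//B3LYP-D3(BJ)/def2-SVP in the gas phase, came out 4.6 kcal/mol too large. A second pair of barriers stands beside these: the barrier in electronic energy above the separated molecules at B3LYP-D3(BJ)/def2-SVP in the gas phase for the trimethylsilyl member, 14.8 kcal/mol, is higher than that for the 4-fluorophenyl member, 12.3 kcal/mol.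

Now the transition states, starting from the forming bond on the atom that carries the varied group. N5-C7 at the transition state of the trimethylsilyl member, 2.12 Å, is shorter than that bond at the transition state of the 4-fluorophenyl member, 2.18 Å. Within the trimethylsilyl member, the two forming bonds can be set against each other: N9-C2 at the transition state of the trimethylsilyl member, 2.05 Å, is shorter than N5-C7, 2.12 Å. The 4-fluorophenyl member gets the same look: N5-C7 at the transition state of the 4-fluorophenyl member, 2.18 Å, is longer than N9-C2, 2.08 Å. The bond orders are of Wiberg's kind, in the IAO basis, at B3LYP-D3(BJ)/def2-SVP. On these bond orders, the two members are about the same in the mean share of their change in bond order that the two forming bonds have made and the synchronicity, all at the transition state. For the closed five-membered rings, the reaction energy in electronic energy between the separate, relaxed molecules of the two sides at ωB97M-V/def2-TZVP//B3LYP-D3(BJ)/def2-SVP in the gas phase for the 4-fluorophenyl member, -31.7 kcal/mol, is lower than that for the trimethylsilyl member, -26.2 kcal/mol.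

And the N5-C7 distance at the transition state, how does it go with the barrier?

In this pair the lower barrier in electronic energy above the separated molecules at ωB97M-V/def2-TZVP//B3LYP-D3(BJ)/def2-SVP in the gas phase goes with the longer N5-C7 distance at the transition state.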